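What does it take for `CC1(CN)CC1NN` to throw off its aminomethyl carbon as a fragment of its own, and how far has each bond come at the saddle point?

The labelled reaction is `C[C:6]1([CH2:3][NH2:7])CC1NN>>[NH2+:7]=[CH-:3].C[CH:6]1CC1NN`. C6 is a ring carbon of the cyclopropane; it carries a methyl group and the side-chain carbon C3. C3 holds the amino nitrogen N7 and the hydrogen H3. On the product side C3 and N7 leave as `[CH-:3]=[NH2+:7]`, and the ring remains as `C[CH:6]1CC1NN`, with the former H3 now on C6. So three things are needed between the two drawings: C6-C3 breaks, C3-H3 breaks, and C6-H3 forms. The three reacting atoms C6, C3 and H3 make a ring of three at the transition state. The drawing also turns the bond between C3 and N7 from single to double.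

How are the three atoms spaced at the saddle point? The calculation gives lengths of 1.50 Å for C6-H3 and 1.18 Å for C3-H3 and 2.42 Å for C6-C3 at the transition state.

On what scale can unlike bonds be weighed against each other? A word on terms: by bond order is meant the Wiberg bond order in the IAO basis, by charge the IAO charge, at B3LYP-D3(BJ)/def2-SVP on the data set's geometries. Which of the two breaking bonds keeps the greater bond order? Here the bond order of C3-H3 at the transition state, 0.68, is larger than that of C6-C3, 0.46. What share of its change does each bond show? On the carbon-carbon bond, C6-C3 stands at 52% of its change in bond order at the transition state. For the two bonds to hydrogen, C3-H3 stands at 28% of its change in bond order, and C6-H3 stands at 27% of its change in bond order. Set against each other, C6-C3 is further along than C3-H3 at the transition state, and at the transition state, C6-H3 is less advanced than C6-C3. And what of the bond to nitrogen? The calculation finds a C3-N7 bond order of 1.39 at the transition state. How evenly do the changes share out? The answer is a synchronicity of 0.77 at the transition state. Which side does the picture look like? Averaged, on average the three forming and breaking bonds stand at 36% of their change in bond order at the transition state, and the saddle point is early.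

Where does the charge sit on the three atoms? The calculation puts -0.25 e on C3 at the transition state, -0.11 e on C6 and 0.18 e on H3.

Now the energies, and a sceptic asks what kind they are and whose. The convention: unless something else is named, an energy here is an electronic energy at B3LYP-D3/TZVP in the gas phase, and a barrier is counted from the reactant as the data set optimised it on its own. The RGD1 data set reports no path followed from this saddle point at a DFT level; it assigned the saddle point to this reaction with a trained classifier; the energies, at B3LYP-D3/TZVP, are the set's own, and the bond orders and charges are ours, at B3LYP-D3(BJ)/def2-SVP on the set's geometries.

How high is the climb? The calculation gives a 77.2 kcal/mol barrier in electronic energy at B3LYP-D3/TZVP in the gas phase (above the reactant as the data set optimised it on its own). How do the two sides compare? It gives a 55.6 kcal/mol reaction energy in electronic energy at B3LYP-D3/TZVP in the gas phase (between the molecules of the two sides, each as the data set optimised it on its own). And what stands against the way back? The calculation gives a 21.6 kcal/mol reverse barrier in electronic energy at B3LYP-D3/TZVP in the gas phase (above the separate products, each as the data set optimised it on its own).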